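`C[C@@H:9](c1ccoc1)[OH:3].C/[CH:4]=[N:5]/C`

H9-C4 and H3-N5 have to form, and H9-C9 and O3-H3 have to break. Their heavy atoms carry these labels in the reaction as drawn, and each hydrogen is named after the atom it starts on: `C[C@@H:9](c1ccoc1)[OH:3].C/[CH:4]=[N:5]/C>>C[C:9](c1ccoc1)=[O:3].C[CH2:4][NH:5]C`. As drawn, from left to right, this step is an uncatalysed transfer of two hydrogens from an alcohol to an imine. The alcohol `C[C@H:9]([OH:3])c1ccoc1` carries four groups on C9: a methyl group, a furan ring, the hydroxyl oxygen O3 with H3 on it, and H9. The ring has five atoms, four carbons and one oxygen, and C9 is attached to a ring carbon that has no bond to the ring oxygen. C9 is a stereocentre as drawn. The imine `C/[CH:4]=[N:5]/C` has a methyl group and one hydrogen on C4, a double bond from C4 to N5, and a methyl group on N5. H9 passes from C9 to C4: H9-C9 breaks and H9-C4 forms. H3 passes from O3 to N5: O3-H3 breaks and H3-N5 forms. C9-O3 rises to a double bond in the ketone `C[C:9](=[O:3])c1ccoc1`, where C9 is no stereocentre. C4-N5 drops to a single bond in the amine `C[CH2:4][NH:5]C`. There C4 carries two hydrogens and its methyl group, which makes an ethyl group on N5, and N5 carries its methyl group and the former H3. All energies are electronic energies in the gas phase; reaction energies are differences between the separate, relaxed molecules of the two sides; the geometries come from B3LYP-D3(BJ)/def2-SVP and stay the same at both levels. For this step the calculation gives a reaction energy of -8.8 kcal/mol at M06-2X/def2-TZVP and of -9.7 kcal/mol at ωB97M-V/def2-TZVP; that is a shift of -0.9 kcal/mol. In this class, with 168 steps counted, shifts run from -1.6 kcal/mol to -0.9 kcal/mol in eight cases of ten, with a median of -1.2 kcal/mol; among those counted, this step lies at the upper end of that span. For a further step of this class, the class's rule gives its reaction energy at ωB97M-V/def2-TZVP as the one at M06-2X/def2-TZVP less 1.2 kcal/mol, usually to within 0.4 kcal/mol (how far the span above reaches from its median); it is the shift's spread that the margin measures: how near either level comes to the true value is another matter. Applied to this step, the rule turns -8.8 kcal/mol into -10.0 kcal/mol (less 1.2 kcal/mol), against -9.7 kcal/mol at ωB97M-V/def2-TZVP, 0.3 kcal/mol away, inside the margin.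

How often such an estimate holds was counted on some computed cases of the class; for further cases it may hold less often.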